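Look at what sits on the reacting atoms. The reaction as drawn is `C[C:5]#[N+:9][O-:7].CC[C:4](C(F)F)=[O:6]>>CC[C@@:4]1(C(F)F)[O:7][N:9]=[C:5](C)[O:6]1`. On the left, C5 carries a methyl group and is triply bonded to N9, which bears the positive charge. N9 is joined to O7, which bears the negative charge. In the partner, C4 carries an ethyl group and a difluoromethyl group and is doubly bonded to O6.

As drawn, from left to right, this step is a 1,3-dipolar cycloaddition of a nitrile oxide to a carbonyl group.

On the right, all of these atoms lie in a five-membered ring: C4, O7, N9, C5 and O6. The methyl group is still on C5, and the ethyl and difluoromethyl groups are still on C4. Two new bonds close the ring: C5-O6 forms and O7-C4 forms. O6-C4 drops to a single bond, and C5-N9, triple on the left, is drawn double on the right.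

What does it cost to bring these two molecules to the saddle point, and what energy is released once the ring is closed? What value does each figure take at other levels? The saddle point and the minima on both sides were optimised at B3LYP-D3(BJ)/def2-SVP, and every other level here is a single point on those structures. At the saddle point the reacting atoms form a ring of five atoms.

Unless something else is named, barriers are counted from the separated molecules and given in electronic energy, in the gas phase, at B3LYP-D3(BJ)/def2-SVP. The calculation finds a barrier of 6.7 kcal/mol above the separated molecules, in electronic energy at B3LYP-D3(BJ)/def2-SVP in the gas phase. Closing the ring comes with a -36.0 kcal/mol reaction energy between the separate, relaxed molecules of the two sides, in electronic energy at B3LYP-D3(BJ)/def2-SVP in the gas phase.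

Start with the dispersion term. Leave it out and the step has a barrier of 12.9 kcal/mol above the separated molecules, in electronic energy at B3LYP/def2-SVP//B3LYP-D3(BJ)/def2-SVP in the gas phase. Beside that barrier stands a -30.4 kcal/mol reaction energy between the separate, relaxed molecules of the two sides, in electronic energy at B3LYP/def2-SVP//B3LYP-D3(BJ)/def2-SVP in the gas phase. At B3LYP-D3(BJ)/def2-SVP, in electronic energy, the D3(BJ) dispersion term lowers the barrier, counted from the separated molecules, by 6.2 kcal/mol.

Next comes the basis set, with the dispersion term kept in place. This change brings a barrier of 5.1 kcal/mol above the separated molecules, in electronic energy at B3LYP-D3(BJ)/6-31G(d)//B3LYP-D3(BJ)/def2-SVP in the gas phase. The ring closure now comes with a -39.8 kcal/mol reaction energy between the separate, relaxed molecules of the two sides, in electronic energy at B3LYP-D3(BJ)/6-31G(d)//B3LYP-D3(BJ)/def2-SVP in the gas phase. From B3LYP-D3(BJ)/def2-SVP to B3LYP-D3(BJ)/6-31G(d)//B3LYP-D3(BJ)/def2-SVP the barrier, counted from the separated molecules, falls by 1.6 kcal/mol; both barriers are in electronic energy in the gas phase.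

Now return to the original basis set and put another functional in place. Here the step has a barrier of 9.8 kcal/mol above the separated molecules, in electronic energy at ωB97X-D/def2-SVP//B3LYP-D3(BJ)/def2-SVP in the gas phase. The closed ring lies at a -40.8 kcal/mol reaction energy between the separate, relaxed molecules of the two sides, in electronic energy at ωB97X-D/def2-SVP//B3LYP-D3(BJ)/def2-SVP in the gas phase. From B3LYP-D3(BJ)/def2-SVP to ωB97X-D/def2-SVP//B3LYP-D3(BJ)/def2-SVP the barrier, counted from the separated molecules, rises by 3.1 kcal/mol; both barriers are in electronic energy in the gas phase.

One level remains, and it changes functional and basis set at once. Its result for the step is a barrier of 9.4 kcal/mol above the separated molecules, in electronic energy at PBE0-D3(BJ)/def2-TZVP//B3LYP-D3(BJ)/def2-SVP in the gas phase. For the ring closure it has a -39.1 kcal/mol reaction energy between the separate, relaxed molecules of the two sides, in electronic energy at PBE0-D3(BJ)/def2-TZVP//B3LYP-D3(BJ)/def2-SVP in the gas phase. From B3LYP-D3(BJ)/def2-SVP to PBE0-D3(BJ)/def2-TZVP//B3LYP-D3(BJ)/def2-SVP the barrier, counted from the separated molecules, rises by 2.7 kcal/mol; both barriers are in electronic energy in the gas phase.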